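`[H]/N=C(/C)C[C:3](=O)/[NH+:5]=[C-:4]/C`

The groups on the reacting atoms can be read directly from the drawing: C3 carries a carbonyl oxygen and a methylene group, N5 a hydrogen, and C4 a methyl group, in the reaction `[H]/N=C(/C)C[C:3](=O)/[NH+:5]=[C-:4]/C>>[H]/N=C(/C)C[C:3](=O)/[C:4](C)=[N:5]/[H]`. In this step, as in every member of its class, a carbon-carbon bond forms and a carbon-nitrogen bond breaks; the members are steps that start from one molecule, all from a public data set and recomputed here. The sorting looks at the changing bonds and at which of them share an atom, at nothing beyond in the molecule; the members hold up to 10 non-hydrogen atoms. The reactant is a single open chain. At one end stands a carbon with a methyl group and a double bond to a nitrogen that bears one hydrogen. The methylene group links this carbon to the carbonyl carbon C3, which in turn is bonded to N5. N5 bears a formal positive charge and is drawn with a double bond to C4, and C4 bears a formal negative charge. These two formal charges lie on adjacent atoms, and the molecule as a whole is neutral. The C3-N5 bond breaks and the C3-C4 bond forms, which gives C3 a new neighbour in the same step. At the saddle point, C3, C4 and N5 form a ring of three atoms. The product `[H]/N=C(/C)C[C:3](=O)/[C:4](C)=[N:5]/[H]` is new in its C3-C4 bond: C3 is a ketone carbon, C4 bears C3, its methyl group and N5, and neither C4 nor N5 bears a formal charge. Geometries from B3LYP-D3(BJ)/def2-SVP; on them electronic energies in the gas phase, barriers from the minimum at the reactant end of the path. The barrier of this step: 30.0 kcal/mol at B3LYP/def2-SVP; 30.1 kcal/mol at B3LYP-D3(BJ)/def2-SVP; the move, +0.1 kcal/mol. That move has a median of +0.3 kcal/mol in its class (155 steps computed alike) and runs from -0.3 kcal/mol to +0.8 kcal/mol in eight of ten: this step lies inside that span. The class's median move is small, +0.3 kcal/mol, so it is the allowance that counts; for a next step of this class computed alike, add the class's median to its barrier at B3LYP/def2-SVP and allow 0.6 kcal/mol either way for the barrier at B3LYP-D3(BJ)/def2-SVP: it held in eight of ten or more of these steps. For this step the sum of 30.0 kcal/mol and the median is 30.3 kcal/mol; the barrier at B3LYP-D3(BJ)/def2-SVP is 30.1 kcal/mol, 0.2 kcal/mol away, within the allowance; without the median the distance is 0.1 kcal/mol; for this one step adding the median widens the miss. This step is itself among the 155 steps counted.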